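The groups at the reacting atoms can be read straight from the drawing: `C/[C:3](=[N:4]\c1cc(F)cc(F)c1)[O:5][c:1]1ccccc1>>C[C:3]([N:4](c1cc(F)cc(F)c1)[c:1]1ccccc1)=[O:5]`.

The step drawn here, read from left to right, is a Chapman rearrangement.

What does the left side hold? It is an aryl imidate. C3 carries a methyl group, a double bond to N4 and a single bond to O5. O5 bears a phenyl ring through the ring carbon C1, and this ring has no other substituent. N4 bears a difluorophenyl group, a second six-membered ring whose two fluorine atoms stand meta to the ring carbon bonded to N4. The atoms C1, O5, C3 and N4 form an unbroken chain, with C1 and N4 at its two ends.

What does the right side hold? It is an amide and an isomer of the left side. N4 now has three carbon neighbours: C3, C1 and the ring carbon of the difluorophenyl group. C3 is a carbonyl carbon with O5 as its oxygen, and O5 carries no ring.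

Which bonds are new, and which are gone? C1-N4 forms, joining the two ends of the chain. C1-O5 breaks, and C1 passes from O5 to N4. Inside the chain, C3-O5 rises to a double bond and C3-N4 drops to a single bond.

What stands next to the migrating carbon? The two ring carbons beside C1 each carry a hydrogen atom, on both sides of the drawing. The nitrogen that receives C1 holds its fluorinated ring throughout, with hydrogen on both ring carbons beside the point of attachment.

Each reaction energy is taken between the reactant and the product, each at its lowest located minimum; the geometries come from B3LYP-D3(BJ)/def2-SVP and stay the same at both levels; the comparison is of electronic energies in the gas phase. This step's reaction energy is -12.3 kcal/mol at B3LYP/def2-SVP and -16.0 kcal/mol at B3LYP-D3(BJ)/def2-SVP: the reaction energy shifts by -3.7 kcal/mol. Over 151 counted steps of this class, the median shift is -2.4 kcal/mol, with eight of ten between -3.4 kcal/mol and -1.7 kcal/mol; this step is among those counted and lies under that span. For a further step in this class, take 2.4 kcal/mol off its reaction energy at B3LYP/def2-SVP to estimate the one at B3LYP-D3(BJ)/def2-SVP; the margin is 1.0 kcal/mol (how far the span above reaches from its median); such a margin covers the move from one level to the other and says nothing of the error left at the second. This step by the rule: -12.3 kcal/mol less 2.4 kcal/mol comes to -14.7 kcal/mol; at B3LYP-D3(BJ)/def2-SVP the calculation gives -16.0 kcal/mol, 1.3 kcal/mol away, outside the margin.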